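`CO[CH2:4][CH2:3][O:2][C:8](SC)=[S:9]`

H4-S9 has to be made, and H4-C4 and C3-O2 have to be broken, in `CO[CH2:4][CH2:3][O:2][C:8](SC)=[S:9]>>CO[CH:4]=[CH2:3].CS[C:8](=[O:2])[SH:9]`. The step drawn here, read from left to right, is a Chugaev elimination. On the left stands one molecule, `CO[CH2:4][CH2:3][O:2][C:8](=[S:9])SC`, a xanthate ester built on a two-carbon chain. C4 and C3 are the two methylene carbons of that chain: C4 carries the methoxy group and H4, and C3 carries the ester oxygen O2. O2 is joined to C8, which also bears the thione sulfur S9 and a methylthio group. On the right stand two molecules. The first, `[CH2:3]=[CH:4]OC`, is methyl vinyl ether, in which C4-C3 rises to a double bond. The second, `CS[C:8](=[O:2])[SH:9]`, is a dithiocarbonate: O2-C8 rises to a double bond, C8-S9 drops to a single bond, and C8 holds a methylthio group and a thiol group whose hydrogen is H4. The reacting atoms H4, C4, C3, O2, C8 and S9 form a ring of six atoms at the transition state. One set of geometries, optimised at B3LYP-D3(BJ)/def2-SVP, serves both levels; electronic energies in the gas phase are used throughout; a reaction energy is the difference between the separate, relaxed molecules of the two sides. This step's reaction energy reads 8.3 kcal/mol at B3LYP-D3(BJ)/def2-SVP and 6.4 kcal/mol at ωB97M-V/def2-TZVP, a shift of -1.9 kcal/mol. For this class (148 counted steps), the median shift is -2.2 kcal/mol and eight of ten fall between -3.2 kcal/mol and -0.7 kcal/mol; this step is among those counted and lies inside that span. Given a further step of the class, take 2.2 kcal/mol off its reaction energy at B3LYP-D3(BJ)/def2-SVP to estimate the one at ωB97M-V/def2-TZVP, usually to within 1.5 kcal/mol, that span's farthest reach from its median; what the margin covers is the shift's spread among the counted steps, not the error of either level. This step by the rule: 8.3 kcal/mol less 2.2 kcal/mol comes to 6.1 kcal/mol; at ωB97M-V/def2-TZVP the calculation gives 6.4 kcal/mol, 0.3 kcal/mol away, inside the margin.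

How often such an estimate holds was counted on some computed cases of the class; for further cases it may hold less often.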